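How far along its path does the saddle point of this step lie, and where does that place the step among others of its class?

The answer begins at the reactant end of the path, before any bond has started to change. The reaction as drawn is `C[C:9](=[O:8])[C:1](C1CCC1)=[C:2]=[O:7].[CH2:5]=[O:3]>>C[C:9]1=[C:1](C2CCC2)[C:2](=[O:7])[O:3][CH2:5][O:8]1`. As drawn, from left to right, this step is a [4+2] cycloaddition of an alpha-oxoketene with a carbonyl compound to a 1,3-dioxin-4-one.

At this end there are two molecules. One is the alpha-oxoketene. Its ketene unit is the chain of C1, C2 and O7, with C1-C2 and C2-O7 both drawn as double bonds. C1 is also bonded to C9, the carbon of an acetyl group: C9 carries a methyl group and is double-bonded to O8, so C9-C1 is drawn as a single bond at this end. The other molecule is formaldehyde, whose carbonyl group is the double bond C5-O3.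

The groups at the reacting atoms are few. C9 bears the methyl group. C1 bears a cyclobutyl group, joined through one carbon of its four-membered ring. C5 bears two hydrogens. C2, O3, O7 and O8 bear nothing beyond the atoms already named.

Two bonds form in this step. O8-C5 joins the acetyl oxygen to the formaldehyde carbon, and C2-O3 joins the central ketene carbon to the formaldehyde oxygen. The drawn bonds between them shift as well: O8-C9 drops to a single bond, C1-C2 drops to a single bond, and C5-O3 drops to a single bond, while C9-C1 rises to a double bond. C2-O7 is drawn as a double bond on both sides.

The product is a six-membered ring. Going round it, the ring atoms are C9, C1, C2, O3, C5 and O8. C5 is now a methylene carbon between the two ring oxygens, and C2 carries O7 as a carbonyl oxygen next to O3. The methyl group stays on C9 and the cyclobutyl group stays on C1, so these two groups stand on the two ends of the ring's carbon-carbon double bond.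

Energies are electronic, at B3LYP-D3(BJ)/def2-SVP in the gas phase, counted from the complex of the two partners; how far a bond has come means the share made of its change in Wiberg bond order between the path's two ends. The step has a barrier of 8.3 kcal/mol and a reaction energy of -30.8 kcal/mol. The saddle point in numbers: O8-C5 2.09 Å (bond order 0.22) and C2-O3 2.12 Å (bond order 0.19). On the mean the two forming bonds have come 20% of their way at the saddle point; the 179 steps of its class computed alike show a median of 23%, eight of ten between 17% and 31%: this step lies inside that span. Up to a reaction energy of -23.6 kcal/mol, their median, these steps make up the more downhill half, with saddle points at a median of 21%; the other half at 26%: in this class the bonds have come less far at the saddle points of the more downhill steps; this step is of the more downhill half. Its class beside two others computed alike, in the order of their median reaction energies; each gives that median and the median of how far the bonds have come at the saddle points: 207 steps of the kind an addition of a singlet carbene to an alkyne (a cyclopropene forms): -55.8 kcal/mol, 27%; this step's own class, 179 steps: -23.6 kcal/mol, 23%; 125 steps of the kind a retro-Diels-Alder loss of an alkene from a bicyclooctadiene to an arene: -4.9 kcal/mol, 51%. On a next step of this step's class allow for 8 points to either side of the class's median: eight of ten or more of its steps lie within that; less far the more downhill that next step is.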